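`C[C:6]1=[CH:4][CH:8]=[CH:7]C1.FC(F)[CH:2]=[O:9]>>C[C@:6]12C[C@H:7]([CH:8]=[CH:4]1)[O:9][C@@H:2]2C(F)F`

`CO[C:6]1=[CH:4][CH:8]=[CH:7]C1.FC(F)[CH:2]=[O:9]>>CO[C@@:6]12C[C@@H:7]([CH:8]=[CH:4]1)[O:9][C@H:2]2C(F)F`

The pair shown is made of two reactions of a single class: each time, from left to right as drawn, a hetero-Diels-Alder reaction of a diene with a heterodienophile.

Both members have the same aldehyde on the left-hand side, its carbonyl carbon C2 double-bonded to O9 and carrying a difluoromethyl group. Its partner in each case is a five-membered carbon ring holding the diene unit: double bonds C6-C4 and C8-C7, linked through C4-C8, with one methylene carbon closing the ring between C7 and C6. The right-hand side of each reaction is a single bicyclic molecule, in which C6 and C7 are connected by three bridges: the methylene carbon, the pair C4 and C8, and the pair C2 and O9. This side has two bonds that the left-hand side lacks: C6-C2 forms and C7-O9 forms. C6-C4, C8-C7 and C2-O9 each drop to a single bond, and C4-C8 rises to a double bond. The one group changed is the substituent on C6: a methyl group in the methyl member, and in the methoxy member a methoxy group, bound through its oxygen. On the left-hand side it sits on C6 at one end of the diene unit; on the right-hand side it sits on C6 as a bridgehead carbon bonded to C2. On both sides, then, it stands directly on an atom whose bonds change.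

Gas phase and electronic energy are common to the four reaction energies; reactants and products keep the structures optimised at B3LYP-D3(BJ)/def2-SVP, at whichever level their energy is computed; one definition serves both members: right-hand side less left-hand side, taken between the separate, relaxed molecules of the two sides; reaction energies are ranked with their signs, the more negative being the lower, and not ranked at 1.0 kcal/mol or less apart.

The methyl member's reaction energy at B3LYP-D3(BJ)/def2-SVP amounts to -16.9 kcal/mol, the methoxy member's to -11.2 kcal/mol; the methyl member's reaction energy is the lower of the two, by 5.7 kcal/mol.

Taken at ωB97M-V/def2-TZVP, the reaction energy is -18.6 kcal/mol in the methyl member's case and -13.7 kcal/mol in the methoxy member's; the methyl member's reaction energy is the lower of the two, by 4.9 kcal/mol.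

The difference, the methoxy member's reaction energy less the methyl member's, is itself a reaction energy: that of a formal exchange, the methoxy member's reaction run forwards and the methyl member's run backwards.

The shifts from B3LYP-D3(BJ)/def2-SVP to ωB97M-V/def2-TZVP are -1.7 kcal/mol (the methyl member) and -2.5 kcal/mol (the methoxy member); the difference was +5.7 kcal/mol and becomes +4.9 kcal/mol: a change of 0.8 kcal/mol.

In this class, where 1,499 pairs of 1,358 reactions are counted, by size, reaction energies shift by 1.3 kcal/mol in the median and differences change by 0.5 kcal/mol; eight in ten differences change by no more than 1.3 kcal/mol; of 1,075 pairs with a lower member at B3LYP-D3(BJ)/def2-SVP, that member is still the lower at ωB97M-V/def2-TZVP in 960, the other one in 2, and the call is too close in 113; the pairs counted for the class include this pair.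

On a further pair from this class, the difference at ωB97M-V/def2-TZVP can be put equal to the one at B3LYP-D3(BJ)/def2-SVP, a rule that is off by 1.3 kcal/mol or less eight times out of ten; in 960 of the 1,075 ranked pairs the lower member stays the same; for a single reaction energy the median shift is 1.3 kcal/mol: at least twice a difference's 0.5 kcal/mol; whether either level is right in itself, these counts do not say.

This pair: a change of 0.8 kcal/mol in the difference, within the 1.3 kcal/mol that covers eight pairs in ten; and the methyl member keeps the lower reaction energy from B3LYP-D3(BJ)/def2-SVP to ωB97M-V/def2-TZVP.

How often such an estimate holds was counted on some computed cases of the class; for further cases it may hold less often.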